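`Br[C:8]#[N+:2][O-:5].C[C:6]1=[CH:7]CCCC1=O>>C[C@@:6]12C(=O)CCC[C@@H:7]1[O:5][N:2]=[C:8]2Br`

`Br[C:8]#[N+:2][O-:5].O=C1CCC[CH:7]=[C:6]1F>>O=C1CCC[C@H:7]2[O:5][N:2]=[C:8](Br)[C@@:6]12F`

As drawn, from left to right, either reaction is a 1,3-dipolar cycloaddition of a nitrile oxide to an alkene.

The partner that stays the same in the methyl member and the fluoro member is bromonitrile oxide, a chain of C8, N2 and O5 with bromine on C8, a formal positive charge on N2 and a formal negative charge on O5. C8 is drawn triply bonded to N2. The other partner in each member is a six-membered ring ketone with a ring double bond between C6 and C7, and C6 is the ring carbon joined to the carbonyl carbon. The bond changes are the same in both members. Two bonds form, C8-C6 and O5-C7, and no bond is drawn as breaking. C6-C7 drops to a single bond, and C8-N2 is drawn as a double bond in the product. The one group that differs stands on C6: a methyl group in the methyl member, a fluorine atom in the fluoro member. It sits directly on an atom of the new bond C8-C6. Each product is bicyclic: a new five-membered ring of O5, N2, C8, C6 and C7 shares C6 and C7 with the six-membered ring, which keeps its ketone. Bromine stays on C8, and C6 ends up bonded to C7, C8, the carbonyl carbon and the varied group.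

The numbers compared are barriers at B3LYP-D3(BJ)/def2-SVP in the gas phase; at 1.0 kcal/mol or less a gap counts as too close to call; the two barriers have the same kind of zero: the separated molecules; both kinds of energy rest on the geometries computed at B3LYP-D3(BJ)/def2-SVP, and the harmonic frequencies are computed there too; for the free energies every molecule counts as an ideal gas at 1 atm and 298.15 K; from two separated molecules a barrier in free energy also counts the free motion that is lost when the two move as one at the saddle point, which the electronic energy leaves out.

In electronic energy the barrier is 3.9 kcal/mol for the methyl member and 5.5 kcal/mol for the fluoro member; between the two lies a gap of 1.6 kcal/mol, the methyl member being the lower.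

In free energy one finds a barrier of 17.1 kcal/mol for the methyl member and of 18.3 kcal/mol for the fluoro member; the methyl member's is the lower by 1.2 kcal/mol.

Between electronic energy and free energy the two barriers move by +13.2 kcal/mol (the methyl member) and +12.8 kcal/mol (the fluoro member): the gap (the fluoro member's barrier less the methyl member's) goes from +1.6 kcal/mol to +1.2 kcal/mol and so moves by 0.4 kcal/mol.

With 781 pairs of 884 reactions of this class counted, 13.0 kcal/mol is the median size of a barrier's move and 0.4 kcal/mol that of a gap's; eight of ten gaps move by 0.8 kcal/mol or less; 445 of the pairs have a gap that is called in electronic energy: in free energy the order is kept in 367 of these, turned round in none and too close to call in 78; the count takes in this pair too.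

Where a further pair of the class comes in, the gap in free energy is estimated as the gap in electronic energy, plus or minus 0.8 kcal/mol in eight cases of ten; a single barrier is another matter: its median move, 13.0 kcal/mol, is at least twice the gap's, 0.4 kcal/mol; the 0.8 kcal/mol comes from the spread of the gaps' moves and says nothing of the error of the harmonic treatment.

This pair's gap moves by 0.4 kcal/mol, within the allowance of 0.8 kcal/mol; the order of the two holds, with the methyl member the lower in electronic energy as in free energy.

How often such an estimate holds was counted on some computed cases of the class; for further cases it may hold less often.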